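Question: for the fragmentation `C=C[C:8](=O)/[N:2]=[CH:5]/N>>C=C[CH:8]=O.N[C:5]#[N:2]`, which bonds change, and what does each level of theory give for the barrier and the reaction energy when all structures are kept as the geometry's own level found them?

Answer. The bonds come from the labelled structures. In the reactant `C=C[C:8](=O)/[N:2]=[CH:5]/N` the carbonyl carbon C8 is joined to the imine nitrogen N2, and N2 is double-bonded to C5, which carries the amino group and the hydrogen H5. In the products, `C=C[CH:8]=O` has the former H5 on C8, and `N[C:5]#[N:2]` has C5 and N2 joined by a triple bond. One bond, C8-H5, forms. Two bonds break, namely C5-H5 and C8-N2. The hydrogen therefore passes from C5 to C8 while the acyl carbon leaves the nitrogen, and one molecule becomes two. At the saddle point the reacting atoms C8, N2, C5 and H5 form a ring of four atoms.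

The saddle point and the minima on both sides of it were optimised at B3LYP-D3(BJ)/def2-SVP in the gas phase; every other level is a single point on those structures. A convention is needed here: unless something else is named, an energy here is an electronic energy at B3LYP-D3(BJ)/def2-SVP in the gas phase, and a barrier is counted from the minimum at the reactant end of the path.

How high is the barrier at the geometry's own level, and where do the products lie? The optimised structures yield a barrier in electronic energy above the minimum at the reactant end of the path at B3LYP-D3(BJ)/def2-SVP in the gas phase that comes to 93.1 kcal/mol. For the products the same structures yield a reaction energy in electronic energy between the minima at the two ends of the path at B3LYP-D3(BJ)/def2-SVP in the gas phase that comes to 24.2 kcal/mol.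

What remains when the dispersion term is taken away and everything else is kept? The single points then show a barrier in electronic energy above the minimum at the reactant end of the path at B3LYP/def2-SVP//B3LYP-D3(BJ)/def2-SVP in the gas phase that comes to 93.8 kcal/mol. As for the term itself, at B3LYP-D3(BJ)/def2-SVP, in electronic energy, the D3(BJ) dispersion term moves the barrier, counted from the minimum at the reactant end of the path, by 0.7 kcal/mol, which counts as about the same. The products come with a reaction energy in electronic energy between the minima at the two ends of the path at B3LYP/def2-SVP//B3LYP-D3(BJ)/def2-SVP in the gas phase that comes to 23.3 kcal/mol.

What does the next level in the series give for the step? Here the calculation finds a barrier in electronic energy above the minimum at the reactant end of the path at M06-2X/def2-TZVP//B3LYP-D3(BJ)/def2-SVP in the gas phase that comes to 93.1 kcal/mol. Set against the geometry's own level, in electronic energy in the gas phase, the change from B3LYP-D3(BJ)/def2-SVP to M06-2X/def2-TZVP//B3LYP-D3(BJ)/def2-SVP moves the barrier, counted from the minimum at the reactant end of the path, by 0.0 kcal/mol, which counts as about the same. The two product molecules are placed by a reaction energy in electronic energy between the minima at the two ends of the path at M06-2X/def2-TZVP//B3LYP-D3(BJ)/def2-SVP in the gas phase that comes to 21.8 kcal/mol.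

What does the remaining level give? For the products it returns a reaction energy in electronic energy between the minima at the two ends of the path at ωB97M-V/def2-TZVP//B3LYP-D3(BJ)/def2-SVP in the gas phase that comes to 21.9 kcal/mol. For the passage through the ring of four atoms it returns a barrier in electronic energy above the minimum at the reactant end of the path at ωB97M-V/def2-TZVP//B3LYP-D3(BJ)/def2-SVP in the gas phase that comes to 92.4 kcal/mol. Against the geometry's own level, in electronic energy in the gas phase, the change from B3LYP-D3(BJ)/def2-SVP to ωB97M-V/def2-TZVP//B3LYP-D3(BJ)/def2-SVP moves the barrier, counted from the minimum at the reactant end of the path, by 0.7 kcal/mol, which counts as about the same.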